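Notes to self on `C/[CH:9]=[CH:4]\N.C=[CH:3][NH2:7]>>C=[CH:3][C@@H:9](C)[CH:4](N)[NH2:7]`. What sits where: in `C/[CH:9]=[CH:4]\N` the alkene carbon C9 carries a methyl group and its neighbour C4 carries an amino group. In `C=[CH:3][NH2:7]` the carbon C3 carries the amino nitrogen N7 and is double-bonded to a terminal methylene carbon. The product `C=[CH:3][C@@H:9](C)[CH:4](N)[NH2:7]` is one molecule. There C4 bears two amino groups, and C9 bears the methyl group and the vinyl group.

Bond bookkeeping: C9-C3 forms, C4-N7 forms, N7-C3 breaks, and C4-C9 drops to a single bond. The four reacting atoms C3, N7, C4 and C9 make up a ring of four at the transition state.

What would one expect with only the drawings in hand? The forecaster reasoned that a four-atom cyclic exchange should be costly even with helpful polarisation. It reasoned that C9 should be the nucleophilic terminus reaching for C3, and that C4 should take up N7 as C9 donates. The forecaster judged that neither the vinyl group nor the methyl group would help the barrier noticeably. The forecaster argued that nitrogen transfer between two carbons would be short-range, so the new carbon-nitrogen contact should tighten early. It thought the new carbon-carbon bond would stay looser, because two planar carbons should have to pyramidalise.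

The energies are electronic energies at B3LYP-D3/TZVP in the gas phase, each side as the set optimised it, each molecule on its own: the energies and the saddle point come from the RGD1 data set, which assigned the saddle point to this reaction with a trained classifier and reports no path followed from it at a DFT level. Ours are the bond orders (Wiberg, IAO basis) and the IAO charges, at B3LYP-D3(BJ)/def2-SVP on the set's geometries.

How long are the three forming and breaking bonds? The calculation gives C9-C3 at 1.66 Å and C4-N7 at 1.92 Å and N7-C3 at 1.55 Å at the transition state. On the new carbon-carbon distance: the forecast of 2.25 Å for C9-C3 was 0.59 Å too long. On the new carbon-nitrogen distance: the forecast of 1.95 Å for C4-N7 was 0.03 Å too long, which counts as a hit.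

How far has each bond come? On the shares: C9-C3 stands at 79% of its change in bond order, and C4-N7 stands at 49% of its change in bond order. For the breaking bond, N7-C3 stands at 27% of its change in bond order. On the two forming bonds: the blind forecast that C4-N7 would be further along than C9-C3 at the transition state does not hold: C9-C3 is further along than C4-N7 at the transition state. The former alkene bond appears as C4-C9 with a bond order of 1.04 at the transition state. For the nitrogen's two bonds, at the transition state, C4-N7 is further along than N7-C3. As for where the saddle point lies between the two sides, on average the three forming and breaking bonds stand at 52% of their change in bond order at the transition state, and the transition state is central.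

How high is the climb? The calculation gives a barrier above the separate reactants that comes to 59.1 kcal/mol. On that height: the blind forecast of 48.0 kcal/mol for the barrier was 11.1 kcal/mol too low. Comparing the two sides, the calculation gives a reaction energy that comes to -14.3 kcal/mol. For the way back it gives a reverse barrier of 73.4 kcal/mol above the product.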